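`C[c:8]1[n:5][n:3][n:2](-c2ccoc2)[n:1]1`

Notes on one swap. The group on N2 is 3-furyl in `Cc1nnn(-c2ccoc2)n1` and 2-chlorophenyl in `Cc1nnn(-c2ccccc2Cl)n1`; the two structures differ in nothing else. Each molecule is a five-membered ring of four nitrogens and one carbon, with a methyl group on that carbon. The labelled reaction for the 3-furyl member is `C[c:8]1[n:5][n:3][n:2](-c2ccoc2)[n:1]1>>C[C:8]#[N+:1][N-:2]c1ccoc1.[N:5]#[N:3]`, and for the 2-chlorophenyl member it is `C[c:8]1[n:5][n:3][n:2](-c2ccccc2Cl)[n:1]1>>C[C:8]#[N+:1][N-:2]c1ccccc1Cl.[N:5]#[N:3]`.

Reading the drawings: C8-N5 breaks and N2-N3 breaks. N3 and N5 leave as dinitrogen, while C8 keeps its methyl group and N1 stays bonded to both C8 and N2. The varied group sits directly on N2, an atom that loses a bond. C8-N5 shares no atom with N2 and lies across the ring from it.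

Open questions. What does the swap do to the barrier? How far has each breaking bond come at the transition state in each member? Do the charges on the reacting atoms differ between the two? Where does each path end?

For the energies, the level is ωB97M-V/def2-TZVP//B3LYP-D3(BJ)/def2-SVP in the gas phase and the energies are given in electronic energy, unless something else is named; a barrier is counted from the minimum at the reactant end of the path. On the barrier, going from the 2-chlorophenyl member to the 3-furyl member raises the barrier in electronic energy above the minimum at the reactant end of the path at ωB97M-V/def2-TZVP//B3LYP-D3(BJ)/def2-SVP in the gas phase by 2.4 kcal/mol, from 44.7 kcal/mol to 47.1 kcal/mol.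

Now the two transition states. By bond order is meant the Wiberg bond order in the IAO basis, by charge the IAO charge, at B3LYP-D3(BJ)/def2-SVP. The breaking bond that touches the varied group is N2-N3. Then comes C8-N5, across the ring, and then the charges on C8, N2, N3 and N5. Setting the members side by side, the two members are about the same in the share of its change in bond order that C8-N5 has made, the share of its change in bond order that N2-N3 has made, the charge on C8, the charge on N2, the charge on N3 and the charge on N5, all at the transition state. Where does the saddle point stand on the path? The transition state is late in both members.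

Next, the end of the path. Each member finishes as dinitrogen plus an open chain, `CC#[N+][N-]c1ccoc1` for the 3-furyl member and `CC#[N+][N-]c1ccccc1Cl` for the 2-chlorophenyl member. On that end point, the reaction energy in electronic energy between the minima at the two ends of the path at ωB97M-V/def2-TZVP//B3LYP-D3(BJ)/def2-SVP in the gas phase for the 2-chlorophenyl member, 18.1 kcal/mol, is lower than that for the 3-furyl member, 21.6 kcal/mol.

Last check: the same pair of barriers from the geometry calculation itself. The 2-chlorophenyl member has a barrier for the 2-chlorophenyl member of 35.5 kcal/mol in electronic energy above the minimum at the reactant end of the path at B3LYP-D3(BJ)/def2-SVP in the gas phase. The 3-furyl member has a barrier for the 3-furyl member of 39.6 kcal/mol in electronic energy above the minimum at the reactant end of the path at B3LYP-D3(BJ)/def2-SVP in the gas phase.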